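The reaction as drawn is `FC(F)(F)[C:9]1=[CH:5][CH2:1][CH2:7]1>>FC(F)(F)[C:9]([CH:5]=[CH2:1])=[CH2:7]`. The trifluoromethyl group sits on C9, one of the two alkene carbons of the reactant, and it is the sole substituent in the molecule. The other alkene carbon, C5, carries one hydrogen. C1 and C7 are methylene carbons with two hydrogens each, and they are bonded to each other. C7 is the neighbour of C9, the carbon that bears the trifluoromethyl group, while C1 is the neighbour of C5, the carbon that bears hydrogen. The reactant has four carbons in its ring, and the carbon of the trifluoromethyl group stands outside that ring. The product is an open chain of four carbons with the same trifluoromethyl group on one of its inner carbons.

The step drawn here, read from left to right, is an electrocyclic ring opening of a cyclobutene.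

Four bonds between the labelled atoms change. C1-C7 breaks, and this is the one bond that is lost. No bond forms between atoms that were unbonded in the reactant. C1-C5, a single bond as drawn in the reactant, rises to a double bond. C9-C7, also a single bond as drawn in the reactant, rises to a double bond. C5-C9, the double bond of the reactant, drops to a single bond.

Read along the chain of the product, the carbons run C7, C9, C5, C1, with a double bond at each end and the single bond C5-C9 between them. C7 and C1 are now the two methylene ends of that chain, each with its two hydrogens. C5 keeps its one hydrogen. C9 keeps the trifluoromethyl group and now has a double bond to C7 and a single bond to C5. The three carbon-fluorine bonds stay as they are, and no atom enters or leaves, so reactant and product are isomers.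

How far a bond has come means the share that it has made of its change in Wiberg bond order between the path's two ends; energies are electronic, at B3LYP-D3(BJ)/def2-SVP, in the gas phase, counted from the minimum at the reactant end of the path. This step's barrier is 35.7 kcal/mol and its reaction energy -7.6 kcal/mol. The saddle point has C1-C7 at 2.15 Å (bond order 0.62). The breaking bond has come 41% of its way at the saddle point; the 210 steps of its class computed alike show a median of 45%, eight of ten between 41% and 49%: this step lies at the lower edge of that span, within a point of its end. Cut in two at their median reaction energy, -9.5 kcal/mol, these steps part so: the more downhill half has its saddle points at a median of 46%, the other half at 43%: 3 points apart, the more downhill half the further along, but step by step no tie bears it out (a correlation of +0.08 between reaction energy and progress): in this class the two halves do not part clearly; this step is of the less downhill half. Over 87 classes computed alike the classes' saddle points lie at a median of 27% in the most downhill third of the classes, by their median reaction energies (-107.9 kcal/mol to -31.5 kcal/mol), of 39% in the middle third and of 51% in the third at the uphill end (-9.5 kcal/mol to +39.7 kcal/mol); this step's class, at -9.5 kcal/mol, stands in the last third; for related steps textbooks know this direction, the more downhill the earlier the saddle point, as the Hammond postulate; inside this step's own class, as said, the halves do not show it. Eight of ten or more of the steps of this step's class keep within 4 points of its median; allow for as much on a next step of the class.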